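The bonds come first, in the step `[RhH:5]<-1(<-[P](C(C)(C)C)(C(C)(C)C)C(C)(C)C)(<-[C-:1]#[O+])(<-[CH2:4]=[CH:2]1COC[C@H]1O[C@]2(CCC(=O)N2C1)c1ccc(cc1)Cl)<-[C-]#[O+]>>[Rh:5](<-[P](C(C)(C)C)(C(C)(C)C)C(C)(C)C)([C@@H:2]([CH3:4])COC[C@@H]1CN2[C@](O1)(c1ccc(Cl)cc1)CCC2=O)(<-[C-]#[O+])<-[C-:1]#[O+]`: in the drawing C4-H5 forms while Rh5-H5 and Rh5-C4 break. In kind, the step is an insertion of an alkene into a rhodium-hydrogen bond that gives the branched alkyl. An arrow shows a ligand atom that lends electrons to the metal, and arrows from neighbouring carbons stand together for one side-on hold. At the start Rh5 holds tri-tert-butylphosphine and two carbon monoxide ligands, and the same metal carries the hydrogen H5 and the alkene C2-C4. The coordinates and energies were produced by OrbMol v2 (a neural network potential). The alkene is the end of a long substituent. C4 is a terminal methylene, and C2 bears a chain of methylene, ether oxygen and methylene that leads to a five-membered ring containing oxygen and nitrogen. That ring shares its carbon-nitrogen edge with a five-membered lactam, and the shared carbon also bears a para-chlorophenyl group. In the end drawing C4 has become a methyl group on C2, C2 is bonded to Rh5 by a plain sigma bond, and the phosphine and both carbonyl ligands remain on the metal.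

The drawing leaves the geometry of the path open. Does the alkene already point toward the hydrogen, or must it first reorient on the metal? At the start the alkene lies across the line from Rh5 to H5, so its turn is part of the climb. How far has H5 left the metal when C4 takes it up? Rh5-H5 is 1.54 Å in the first minimum and 1.61 Å at the saddle point, and C4-H5 goes from 1.56 Å in the transition state to 1.09 Å in the second minimum. What becomes of the alkene bond along the way? C2-C4 runs from 1.39 Å in the first minimum to 1.41 Å at the transition state and to 1.54 Å in the second minimum. How do the two alkene carbons sit against the metal at the top of the path? Rh5-C4 comes to 2.29 Å at the saddle point, and at the transition state Rh5-C2 stands at 2.25 Å. The angle C2-Rh5-H5 is 76° at the saddle point. Does the carbonyl ligand C1 take part in the reorganisation around the metal? Rh5-C1 passes from 1.92 Å in the first minimum to 1.97 Å at the saddle.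

What remains is the energy of the path. OrbMol v2 was fitted to ωB97M-V/def2-TZVPD; a small network trained at this level on similar steps corrected its electronic energies. The electronic energies include no zero-point energy, and a hydrogen moves in this step. Values are gas-phase electronic energy, counted from the starting form. The insertion carries a barrier that comes to 12.5 kcal/mol. The path started from one starting conformer. The step ends 1.1 kcal/mol below its start, which leaves a return barrier of 13.6 kcal/mol. How many placements of the ligands around Rh5 enter these figures? One arrangement of the ligands was computed.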